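`[Rh+2:5]<-1<-2<-3<-4([O:7]C(C(C)(C)C)=[O:2])(<-[n:3]5c([nH]c(=O)cc5-c5[cH:1]cccc5)-n5c(cc([nH:6]5)C)=O)<-[cH]5[cH]1[cH]2[cH-]4[cH]35`

How high is the barrier for rhodium to take the aryl carbon C1 in this complex? The step is drawn here: `[Rh+2:5]<-1<-2<-3<-4([O:7]C(C(C)(C)C)=[O:2])(<-[n:3]5c([nH]c(=O)cc5-c5[cH:1]cccc5)-n5c(cc([nH:6]5)C)=O)<-[cH]5[cH]1[cH]2[cH-]4[cH]35>>[Rh+2:5]<-1<-2<-3<-4<-5([c:1]6c(cccc6)-c6cc(=O)[nH]c([n:3]56)-n5[nH:6]c(cc5=O)C)(<-[O:7]=C(C(C)(C)C)[OH:2])<-[cH]5[cH]4[cH-]1[cH]3[cH]25`. The step is a metalation of an aromatic carbon by rhodium, with the proton passed to a bound carboxylate. By the drawing, Rh5-C1 and H1-O2 form, and C1-H1 breaks. The geometries and energies stem from a neural network potential named OrbMol v2. The ligands on Rh5 at the start include cyclopentadienyl and pivalate. The pivalate sits on Rh5 through O7, with O2 free, and N3 of a six-membered ring also holds the metal. The two carbons beside N3 carry the aryl ring of C1 and a five-membered ring whose nitrogen holds H6. The new bond to C1 completes a five-membered ring of Rh5, N3, two carbons and C1. At the start C1 touches Rh5, although the drawing gives no bond. This is a single step of the cycle, from a complex treated as already formed. The complex is a singly charged cation, treated without a counterion.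

The forecaster saw the drawing, the kind of step and a note on the starting form, and no number. It took the metal for a strongly electron-poor cationic half-sandwich centre, and the bare ring, a weaker donor than a permethylated one, left Rh5 more electrophilic and more open, which favoured the cleavage. O2, free on a pivalate held through O7 alone, looked a fairly strong base, and with C1 already touching Rh5 the cost of bringing up the arene and opening the carboxylate seemed largely paid, leaving a modest barrier from stretching C1-H1 and giving up the contact geometry. N3 held the aryl group in place and the new five-membered ring added little strain, while a possible hydrogen bond from H6 to the carboxylate and the twist of the crowded ligand added a little to the estimate. The final form gained a strong bond between Rh5 and C1 and kept pivalic acid through O7; the neutral acid held on more weakly than the anion had, yet the gas-phase cation still held it well, and the forecaster looked for a step slightly downhill in electronic energy. At the transition state it pictured a late-looking, concerted proton shift, with the bond between Rh5 and C1 nearly formed and C1-H1 clearly stretched.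

In the starting form Rh5-C1 is 2.45 Å, at the top of the barrier 2.17 Å, in the final form 2.01 Å. The forecast of 2.19 Å for Rh5-C1 in the transition structure ended up 0.02 Å too long. C1-H1 runs from 1.08 Å in the starting form to 1.30 Å at the top of the barrier. For C1-H1 at the saddle point the guess came to 1.35 Å, 0.05 Å too long. At the top of the barrier H1-O2 is 1.34 Å, in the final form 0.98 Å. At the top of the barrier the angle C1-H1-O2 comes to 170°. At the top of the barrier Rh5-N3 reads 2.14 Å; it is 2.15 Å in the starting form and 2.13 Å in the final form. Rh5-O7 passes from 2.05 Å through 2.09 Å at the top of the barrier to 2.18 Å. At the top of the barrier the angle N3-Rh5-C1 is 79°, in the final form 80°. The distance H6···O7 passes from 1.8 Å through 1.8 Å at the top of the barrier to 1.9 Å.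

OrbMol v2 aims to copy ωB97M-V/def2-TZVPD; a small network taught at that level on similar steps corrected the electronic energies. Electronic energies include no zero-point energy, and a hydrogen moves in this step. The zero is the starting form, in gas-phase electronic energy. The computation returns a 12.5 kcal/mol barrier. A single initial conformer lies behind the barrier. The barrier starts from the form with a free carboxylate arm, not from the chelate. For the barrier the guess was 12.0 kcal/mol, 0.5 kcal/mol too low. The step ends 6.3 kcal/mol below its start. For the end minus the start the guess came to -3.0 kcal/mol, 3.3 kcal/mol too high.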